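`CO[C@H:5]1[CH:8]=[C:1](C=O)[C:9]1=O>>CO/[CH:5]=[CH:8]\[C:1](C=O)=[C:9]=O`

`CO[C@H:5]1[CH:8]=[C:1](c2cccnc2)[C:9]1=O>>CO/[CH:5]=[CH:8]\[C:1](c1cccnc1)=[C:9]=O`

One class holds both reactions shown: taken from left to right as drawn, either one is an electrocyclic ring opening of a cyclobutenone to a vinylketene.

A single group separates the two drawings: on C1 the formyl member carries a formyl group, and the 3-pyridyl member carries a 3-pyridyl group. On the left-hand side of each reaction stands a cyclobutenone, a four-membered ring with one ketone carbonyl and one carbon-carbon double bond. Its ring atoms, in sequence, are C1, C8, C5 and C9: C9 is the carbonyl carbon, C5 carries the methoxy group and a hydrogen, and C8 and C1 share the double bond. On the right-hand side stands an open chain, a vinylketene, with the methoxy group on C5 at one end and the ketene oxygen on C9 at the other. The change is the same in both reactions. C9-C5 breaks, which opens the ring. C8-C5 rises to a double bond, C1-C8 drops to a single bond, and C9-C1 rises to a double bond. The varied group sits on C1 on both sides, directly on an atom whose bonds change: on the left-hand side on a ring carbon, on the right-hand side on the ketene carbon double-bonded to C9.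

A reaction energy is, for both members, the difference between the reactant and the product, each at its lowest located minimum, left-hand side subtracted from right-hand side; what is compared throughout is the electronic reaction energy in the gas phase; the same structures, those optimised at B3LYP-D3(BJ)/def2-SVP, are used at both levels; lower means further towards the negative; at 1.0 kcal/mol or less apart, two reaction energies are too close to call.

For the reaction energy at B3LYP/def2-SVP the calculation returns -19.5 kcal/mol for the formyl member and -3.9 kcal/mol for the 3-pyridyl member: a difference of 15.6 kcal/mol, and the formyl member lies lower.

The formyl member's reaction energy at B3LYP-D3(BJ)/def2-SVP amounts to -19.8 kcal/mol, the 3-pyridyl member's to -4.5 kcal/mol; the formyl member's reaction energy is the lower of the two, by 15.3 kcal/mol.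

The 3-pyridyl member's reaction energy less the formyl member's equals the energy of an exchange on paper, in which the 3-pyridyl member's reaction runs forwards and the formyl member's backwards.

The shifts from B3LYP/def2-SVP to B3LYP-D3(BJ)/def2-SVP are -0.3 kcal/mol (the formyl member) and -0.6 kcal/mol (the 3-pyridyl member): the difference goes from +15.6 kcal/mol to +15.3 kcal/mol, a change of 0.3 kcal/mol.

Within the class (350 counted pairs from 307 reactions), a reaction energy shifts by 0.6 kcal/mol in the median, a difference by 0.4 kcal/mol (sizes only); eight in ten differences change by 0.8 kcal/mol at most; a lower member is named at B3LYP/def2-SVP in 253 pairs; at B3LYP-D3(BJ)/def2-SVP that member stays lower in 238, gives way in none, and the call is too close in 15; that count includes this pair.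

Looking ahead to the next pair of this class, take the difference at B3LYP-D3(BJ)/def2-SVP to be its value at B3LYP/def2-SVP: within 0.8 kcal/mol of that value eight times out of ten; of the 253 ranked pairs the ranking survives in 238; one reaction energy alone shifts by 0.6 kcal/mol in the median, more than the 0.4 kcal/mol of a difference but short of double; the accuracy of either level is not what these counts test.

For this pair the rule is off by 0.3 kcal/mol, a miss within the 0.8 kcal/mol that covers eight pairs in ten; the ranking is the same both times: the formyl member lies lower at B3LYP/def2-SVP and at B3LYP-D3(BJ)/def2-SVP.

How often such an estimate holds was counted on some computed cases of the class; for further cases it may hold less often.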